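`C[Si:4](C)(C)[O:7]/[CH:1]=[CH:8]\[C:2](c1ncco1)=[O:9]`

A trimethylsilyl group sits on O7 and an oxazole ring sits on C2 in the step as drawn: `C[Si:4](C)(C)[O:7]/[CH:1]=[CH:8]\[C:2](c1ncco1)=[O:9]>>C[Si:4](C)(C)[O:9]/[C:2](c1ncco1)=[CH:8]\[CH:1]=[O:7]`. As drawn, from left to right, this step is a 1,5-shift of a silyl group between the two oxygens of a silyl enol ether of a 1,3-dicarbonyl compound. The left side, `C[Si:4](C)(C)[O:7]/[CH:1]=[CH:8]\[C:2](=[O:9])c1ncco1`, reads as one chain. Si4 carries three methyl groups and is bonded to O7. O7 sits on C1, a carbon with one hydrogen, and C1 is double-bonded to C8, which also carries one hydrogen. C8 is joined to C2, the ketone carbon. C2 carries O9 as its carbonyl oxygen and also bears the ring. That ring is an oxazole, five atoms with one nitrogen and one oxygen among them, attached through the carbon that stands between those two. As drawn, O7 and C2 stand cis across the C8-C1 double bond, and the chain O7, C1, C8, C2, O9 has an oxygen at each end. One bond forms and one breaks: O9-Si4 forms and O7-Si4 breaks. Silicon keeps its three methyl groups. Along the chain, C2-C8 rises to a double bond, C1-O7 rises to a double bond, O9-C2 drops to a single bond and C8-C1 drops to a single bond. No carbon-carbon bond forms or breaks, and the oxazole ring stays as drawn. What is new in the product, `C[Si:4](C)(C)[O:9]/[C:2](=[CH:8]\[CH:1]=[O:7])c1ncco1`, is an aldehyde at C1 and a silyl enol ether at C2, which now bears O9 with its silicon, the oxazole ring and the double bond to C8. On geometries from B3LYP-D3(BJ)/def2-SVP throughout: electronic energies in the gas phase, with barriers from the reactant at its lowest located minimum. 12.0 kcal/mol at B3LYP-D3(BJ)/def2-SVP, 13.4 kcal/mol at B3LYP-D3(BJ)/def2-TZVP: this step's barrier moves by +1.4 kcal/mol between the two. That move has a median of +0.7 kcal/mol in its class (96 steps computed alike) and runs from +0.2 kcal/mol to +1.4 kcal/mol in eight of ten: this step lies at the upper edge of that span. Add the class's median to a barrier at B3LYP-D3(BJ)/def2-SVP: in eight of ten or more of these steps the sum lay within 0.7 kcal/mol of the barrier at B3LYP-D3(BJ)/def2-TZVP; on a next step of the class allow for as much. On this step itself 12.0 kcal/mol with the median added gives 12.7 kcal/mol, 0.7 kcal/mol from the 13.4 kcal/mol at B3LYP-D3(BJ)/def2-TZVP: within that allowance; without the median added the miss is 1.4 kcal/mol; this step is itself among the 96 steps counted.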